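Structures first, then numbers. Here is the step as drawn: `CN(C)C(=O)[C:7]([CH:6]=[CH2:1])=[CH2:2].FC(F)[CH:5]=[O:4]>>CN(C)C(=O)[C:7]1=[CH:6][CH2:1][O:4][C@@H:5](C(F)F)[CH2:2]1`. C7 carries the dimethylamide group. C7 is double-bonded to the methylene end C2 and single-bonded to C6, and C6 is double-bonded to the methylene end C1. In the other molecule, C5 carries the difluoromethyl group and one hydrogen, and C5 is double-bonded to O4. Two bonds form: C2-C5 and C1-O4. The product has a ring of six atoms: C7, C6, C1, O4, C5 and C2. In that ring C7-C6 rises to a double bond. C2-C7 drops to a single bond, and so do C6-C1 and C5-O4. As drawn, from left to right, this step is a hetero-Diels-Alder reaction of a diene with a heterodienophile. The calculated transition state is exo, with difluoromethyl as the reference group.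

I have three questions now. How high is the saddle point? From where do I count it? What happens to the number when the structures stay and the level changes? I need the convention before any energy. The level is ωB97M-V/def2-TZVP//B3LYP-D3(BJ)/def2-SVP in the gas phase, the energies are given in electronic energy and a barrier is counted from the separated molecules, unless something else is named. The saddle point carries a 17.5 kcal/mol barrier above the separated molecules, in electronic energy at ωB97M-V/def2-TZVP//B3LYP-D3(BJ)/def2-SVP in the gas phase.

Now the starting point. The path itself begins at a minimum, the complex of the two partners. The same saddle point also carries a 20.8 kcal/mol barrier above the complex of the two partners, in electronic energy at ωB97M-V/def2-TZVP//B3LYP-D3(BJ)/def2-SVP in the gas phase. I turn to the gap between the two zeros at the level of the geometries. Counted from the complex of the two partners the barrier in electronic energy at B3LYP-D3(BJ)/def2-SVP in the gas phase is 6.6 kcal/mol higher than counted from the separated molecules. Keep basis-set superposition in mind: with a double-zeta basis, partners that sit close use each other's basis functions, so the complex and the saddle point both come out a few kcal/mol too low relative to the separated molecules.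

Next I keep the structures and change the level. One set of structures, the saddle point and the minima on both sides as optimised at B3LYP-D3(BJ)/def2-SVP, gives a barrier in electronic energy above the separated molecules in the gas phase of 10.0 kcal/mol at B3LYP-D3(BJ)/def2-SVP, 11.7 kcal/mol at M06-2X/6-31G(d), 12.6 kcal/mol at PBE0-D3(BJ)/def2-TZVP, 17.5 kcal/mol at ωB97X-D/6-311+G(d,p) and 17.5 kcal/mol at ωB97M-V/def2-TZVP. I take the shifts one at a time, each against the same reference. With B3LYP-D3(BJ)/def2-SVP as the reference, M06-2X/6-31G(d)//B3LYP-D3(BJ)/def2-SVP gives a barrier, counted from the separated molecules, that is 1.7 kcal/mol higher, in electronic energy in the gas phase. With B3LYP-D3(BJ)/def2-SVP as the reference, PBE0-D3(BJ)/def2-TZVP//B3LYP-D3(BJ)/def2-SVP gives a barrier, counted from the separated molecules, that is 2.6 kcal/mol higher, in electronic energy in the gas phase. With B3LYP-D3(BJ)/def2-SVP as the reference, ωB97X-D/6-311+G(d,p)//B3LYP-D3(BJ)/def2-SVP gives a barrier, counted from the separated molecules, that is 7.5 kcal/mol higher, in electronic energy in the gas phase.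

Where does the step lead? I go back to the drawing. The ring stands closed, with the dimethylamide group on C7 and the difluoromethyl group on C5. The step has a reaction energy of -26.7 kcal/mol between the minima at the two ends of the path, in electronic energy at B3LYP-D3(BJ)/def2-SVP in the gas phase. The path shows a reaction energy of -28.4 kcal/mol between the minima at the two ends of the path, in electronic energy at ωB97M-V/def2-TZVP//B3LYP-D3(BJ)/def2-SVP in the gas phase.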